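A: Start with the left side, `C/[C:7]([N:9]=[N+:1]=[N-:8])=[N:4]\c1ccc(Cl)cc1`. C7 carries a methyl group, the azide group through N9, and a double bond to N4. N4 bears the para-chlorophenyl ring. The azide chain runs from N9 through N1 to N8, and N8 is its end.

B: And the right side?

A: It is `C[c:7]1[n:9][n:1][n:8][n:4]1-c1ccc(Cl)cc1`. The drawn product has a five-membered ring of one carbon and four nitrogens, with the methyl group and the aryl ring as its two substituents. Every atom of the left side stands on the right side too.

B: Which bond has to be made?

A: N4 and N8 carry no bond to each other on the left. N4-N8 forms in this step and closes the ring. C7-N9, N1-N8 and N4-C7 all stand in that ring on the right.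

As drawn, from left to right, this step is an azide-tetrazole ring closure.

B: What is open, then? How high is the saddle point, what is the energy between the two sides, and how far do those numbers differ from level to level?

A: The saddle point and the minima on both sides were optimised at B3LYP-D3(BJ)/def2-SVP, in gas phase. Every other level here is a single point on those structures. Barriers are counted from the reactant at its lowest located minimum; unless something else is named they are given in electronic energy, in the gas phase, at B3LYP-D3(BJ)/def2-SVP. On that footing the step has a 14.3 kcal/mol barrier in electronic energy above the reactant at its lowest located minimum at B3LYP-D3(BJ)/def2-SVP in the gas phase. Between its two sides the calculation finds a reaction energy of -11.3 kcal/mol in electronic energy between the separate, relaxed molecules of the two sides at B3LYP-D3(BJ)/def2-SVP in the gas phase.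

B: Same basis set, dispersion term left out. What does B3LYP/def2-SVP give on those structures?

A: That single point yields a 15.0 kcal/mol barrier in electronic energy above the reactant at its lowest located minimum at B3LYP/def2-SVP//B3LYP-D3(BJ)/def2-SVP in the gas phase. For the two sides it comes to a reaction energy of -10.4 kcal/mol in electronic energy between the separate, relaxed molecules of the two sides at B3LYP/def2-SVP//B3LYP-D3(BJ)/def2-SVP in the gas phase.

B: And the dispersion term itself, what is its share in the barrier?

A: At B3LYP-D3(BJ)/def2-SVP, in electronic energy, the D3(BJ) dispersion term moves the barrier, counted from the reactant at its lowest located minimum, by 0.8 kcal/mol, which counts as about the same.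

B: What stands at the remaining level for the saddle point and for the two sides?

A: This single point gives a 16.8 kcal/mol barrier in electronic energy above the reactant at its lowest located minimum at M06-2X/6-311+G(d,p)//B3LYP-D3(BJ)/def2-SVP in the gas phase. The two sides are separated by a reaction energy of -15.4 kcal/mol in electronic energy between the separate, relaxed molecules of the two sides at M06-2X/6-311+G(d,p)//B3LYP-D3(BJ)/def2-SVP in the gas phase.

B: What is the shift of that barrier against the level of the geometry?

A: In electronic energy in the gas phase, the change from B3LYP-D3(BJ)/def2-SVP to M06-2X/6-311+G(d,p)//B3LYP-D3(BJ)/def2-SVP raises the barrier, counted from the reactant at its lowest located minimum, by 2.6 kcal/mol.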